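The groups at the reacting atoms can be read off the step as drawn, `CC(=O)[N:6]=[S@:8](c1ccco1)[CH2:3][C:4](C)=[CH2:9]>>CC(=O)[N:6]([CH2:9][C:4](C)=[CH2:3])[S:8]c1ccco1`. As drawn, from left to right, this step is a [2,3] rearrangement of an allyl sulfilimine to an N-allyl sulfenamide. In the reactant, `[CH2:9]=[C:4](C)[CH2:3][S@:8](=[N:6]C(C)=O)c1ccco1`, the sulfur S8 is drawn as a stereocentre and carries a furan ring, joined through the ring carbon next to the ring oxygen. An acetyl group sits on the nitrogen N6, and N6 is drawn with a double bond to S8. The allyl chain is attached to S8 through its methylene carbon C3; the central carbon C4 bears a methyl group, and the terminal methylene carbon C9 is drawn double to C4. In the product, `[CH2:3]=[C:4](C)[CH2:9][N:6]([S:8]c1ccco1)C(C)=O`, the acetyl-bearing nitrogen N6 is a sulfenamide nitrogen, with single bonds to S8 and to C9. The new bond is C9-N6, which forms between the terminal methylene carbon of the reactant and the nitrogen. C3-S8 breaks, and C3 is a terminal methylene carbon on the product side. Within the chain, C9-C4 drops to a single bond and C4-C3 rises to a double bond. S8 is drawn with no stereocentre in the product. Energies, geometries and harmonic frequencies alike come from B3LYP-D3(BJ)/def2-SVP, gas phase; the class is one in which one molecule becomes another; each reaction energy is the difference between the reactant and the product, each at its lowest located minimum: what the product side has, less what the reactant side has. This step's reaction energy: -33.1 kcal/mol in electronic energy, -32.1 kcal/mol with zero-point energy; the correction is +1.0 kcal/mol. Every vibration keeps some energy even at absolute zero, its zero-point energy, and the correction is the change of that energy; as many molecules leave as entered, and what changes is how stiff the vibrations are. Over 17,607 computed steps of every class in which one molecule becomes another (up to 26 non-hydrogen atoms), the correction has a median of 0.0 kcal/mol, and four in five lie between -0.9 kcal/mol and +1.9 kcal/mol; for a step whose class is not counted, that gives the rule by the count of molecules: the electronic reaction energy as it stands, margin 1.9 kcal/mol. For the 70 steps counted in this class alone the correction has a median of +1.1 kcal/mol and spans +0.6 kcal/mol to +1.3 kcal/mol in four cases of five; this step's own correction lies inside that range. On a further step of the class the estimate of the reaction energy with zero-point energy is its electronic reaction energy plus 1.1 kcal/mol, with a margin of 0.5 kcal/mol, that range's farthest reach from its median, which covers at least four in five of the counted steps; neither margin says how accurate a reaction energy is at this level: each measures the spread of the correction. This step by the count of molecules: -33.1 kcal/mol unchanged, against -32.1 kcal/mol from the calculation, a gap of 1.0 kcal/mol, inside the count's margin of 1.9 kcal/mol. By the class's median, -33.1 kcal/mol plus 1.1 kcal/mol, the estimate for this step is -32.0 kcal/mol: a gap of 0.1 kcal/mol to the computed -32.1 kcal/mol, inside the class's margin of 0.5 kcal/mol; of the two the class's rule lands nearer. Oxidised sulfur needs a larger basis than def2-SVP. On the same geometries the more reliable ωB97M-V/def2-TZVP gives this step an electronic reaction energy of -25.9 kcal/mol.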